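In `CC(=O)c1ccc([C:2]2=[C:7](Cl)[C:1](=O)[C:3](=[O:9])[N:4]2C)cc1>>CC(=O)c1ccc(/[C:2]([C:7](Cl)=[C:1]=O)=[N:4]\C)cc1.[C-:3]#[O+:9]`, the bonds that have to break are N4-C3 and C3-C1; no bond is drawn as forming. The step drawn here, read from left to right, is a loss of carbon monoxide from a pyrrole-2,3-dione to an imidoylketene. The five-membered ring of the reactant holds N4, C2, C7, C1 and C3, and C3 carries O9 as its carbonyl oxygen. Both ring bonds of C3 are the ones that go, so C3 leaves with O9 as carbon monoxide and the ring opens to a chain. The remaining atoms have to reorganise: N4-C2 rises to a double bond, C7-C2 drops to a single bond, and C1-C7 gains double-bond character, while in the departing carbon monoxide C3-O9 rises to a triple bond. The chlorine stays on C7, the methyl group on N4, and the aryl ring with its acetyl group on C2.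

Several questions are open. How high is the saddle point that joins these structures? How does that height move from one kind of energy to the next? From which point is it counted? And what does the step cost at its end?

Throughout, the level is ωB97M-V/def2-TZVP//B3LYP-D3(BJ)/def2-SVP in the gas phase and the energies are given in electronic energy, unless something else is named; a barrier is counted from the reactant at its lowest located minimum. The bare electronic count comes to a barrier of 47.3 kcal/mol in electronic energy above the reactant at its lowest located minimum at ωB97M-V/def2-TZVP//B3LYP-D3(BJ)/def2-SVP in the gas phase. The first correction, zero-point energy, leads to a barrier of 43.7 kcal/mol in electronic energy with zero-point energy above the reactant at its lowest located minimum at ωB97M-V/def2-TZVP//B3LYP-D3(BJ)/def2-SVP in the gas phase. Thermal terms in the enthalpy give a barrier of 44.5 kcal/mol in enthalpy above the reactant at its lowest located minimum at ωB97M-V/def2-TZVP//B3LYP-D3(BJ)/def2-SVP in the gas phase. The free energy, with every vibration treated as harmonic, comes out as a barrier of 42.0 kcal/mol in free energy (harmonic, 1 atm) above the reactant at its lowest located minimum at ωB97M-V/def2-TZVP//B3LYP-D3(BJ)/def2-SVP in the gas phase. The treatment of low modes after Grimme gives each vibration an entropy between that of a harmonic oscillator and that of a free rotor, the closer to the rotor the softer the vibration, while zero-point energy and enthalpy stay harmonic. With that treatment the step has a barrier of 42.6 kcal/mol in free energy (low modes after Grimme, 1 atm) above the reactant at its lowest located minimum at ωB97M-V/def2-TZVP//B3LYP-D3(BJ)/def2-SVP in the gas phase. For the same kind of energy, going from electronic energy to free energy (low modes after Grimme, 1 atm) at B3LYP-D3(BJ)/def2-SVP in the gas phase lowers the barrier, counted from the reactant at its lowest located minimum, by 4.7 kcal/mol. The standard state comes next. For the harmonic free energy, the other standard state gives a barrier of 42.0 kcal/mol in free energy (harmonic, 1 M) above the reactant at its lowest located minimum at ωB97M-V/def2-TZVP//B3LYP-D3(BJ)/def2-SVP in the gas phase. For the treatment after Grimme, the same change gives a barrier of 42.6 kcal/mol in free energy (low modes after Grimme, 1 M) above the reactant at its lowest located minimum at ωB97M-V/def2-TZVP//B3LYP-D3(BJ)/def2-SVP in the gas phase.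

Then there is the zero of the count. The left side of the reaction holds one molecule, so no pair of separated partners enters the question. The path itself begins in a minimum at its reactant end, and the count from that point gives a barrier of 47.3 kcal/mol in electronic energy above the minimum at the reactant end of the path at ωB97M-V/def2-TZVP//B3LYP-D3(BJ)/def2-SVP in the gas phase.

Where does the step lead? Its end is `C/N=C(/C(Cl)=C=O)c1ccc(C(C)=O)cc1` beside `[C-]#[O+]`. The path ends with a 33.8 kcal/mol reaction energy in electronic energy between the minima at the two ends of the path at ωB97M-V/def2-TZVP//B3LYP-D3(BJ)/def2-SVP in the gas phase. The same path has a 42.7 kcal/mol reaction energy in electronic energy between the minima at the two ends of the path at B3LYP-D3(BJ)/def2-SVP in the gas phase.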